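For `C/[N:4]=[CH:8]\[C:6](=[O:5])[N:7](C)O>>C[N:4]([CH:8]=[C:6]=[O:5])[N:7](C)O`, with N7-N4 to be made and N7-C6 to be broken, how far apart do the barrier's values lie between two kinds of calculation, and what should I allow for on a next step of this sort?

The steps of one class all share one pattern of changing bonds between the same elements; in this step a nitrogen-nitrogen bond forms, a carbon-nitrogen bond breaks, a carbon-carbon single bond becomes a double bond and a carbon-nitrogen double bond becomes a single bond; the members are steps that start from one molecule, taken from a public data set and computed anew. The sorting looks at the changing bonds and at which of them share an atom, at nothing beyond in the molecule; the members hold up to 9 non-hydrogen atoms.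

Let us read the reactant along its chain. N4 is an imine nitrogen that carries a methyl group and a double bond to C8. C8 carries one hydrogen and is joined to C6, the carbonyl carbon, whose oxygen is O5. The third bond of C6 runs to N7, an amide nitrogen bearing a methyl group and a hydroxyl group. N7 is the atom that changes partners: N7-C6 breaks and N7-N4 forms. C8-N4 drops to a single bond, and C6-C8 rises to a double bond. At the saddle point N4, C8, C6 and N7 form a ring of four atoms, with O5 outside it. The product is a ketene: C6 now bears C8 and O5 alone, and N4, with its methyl group and C8, carries N7 with its methyl and hydroxyl groups.

Gas phase, electronic energies, barriers from the minimum at the reactant end of the path; the geometries come from B3LYP-D3(BJ)/def2-SVP. At M06-2X/def2-TZVP this step's barrier is 75.2 kcal/mol, at ωB97M-V/def2-TZVP 73.4 kcal/mol: a move by -1.8 kcal/mol. That move has a median of -1.4 kcal/mol in its class (67 steps computed alike) and runs from -2.2 kcal/mol to -0.8 kcal/mol in eight of ten: this step lies inside that span. In eight of ten or more of these steps the class's median, added to the barrier at M06-2X/def2-TZVP, gave the barrier at ωB97M-V/def2-TZVP to within 0.8 kcal/mol: on a next step of the class computed alike allow for that much. This step's own barriers, 75.2 kcal/mol at M06-2X/def2-TZVP and 73.4 kcal/mol at ωB97M-V/def2-TZVP, differ by 1.8 kcal/mol; once the median is added the distance is 0.4 kcal/mol (the sum: 73.8 kcal/mol): within the allowance. This step belongs to the 67 steps counted.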